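The reactant is `C[C:7](O)([CH3:1])[C@@H:3](C)[O:9]O`. C3 carries a hydrogen, a carbon substituent and the hydroperoxy group through O9. Its neighbour C7 carries a hydroxyl group and two carbon substituents, and C1 is one of these. The product is `C[C@@:7](O)([O:9]O)[CH:3](C)[CH3:1]`. There O9 sits on C7, beside the hydroxyl group, and C1 sits on C3.

Which bonds must change to get from one drawing to the other? C7-C1 breaks and C3-C1 forms, so the carbon group moves from C7 to the neighbouring carbon. C3-O9 breaks and C7-O9 forms, so the hydroperoxy group moves the opposite way. The link between C3 and C7 is drawn as a single bond on both sides. The reacting atoms C1, C3, O9 and C7 form a ring of four atoms at the transition state.

To what kind of reaction does this exchange belong, and over which reactions can its numbers be counted?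

What makes these reactions one class: C3-C1 and C7-O9 form, and C7-C1 and C3-O9 break; one reactant molecule; the RGD1 data set, computed anew at B3LYP-D3(BJ)/def2-SVP. Nothing else is shared by rule. The numbers of the class are counted over the 57 reactions of this class from the RGD1 data set that we have computed anew, each with a path of our own that joins its two ends.

How far apart do the reacting atoms stand at such saddle points? For the forming bond to oxygen the count gives a median C7-O9 length of 2.38 Å at the transition states of the class. For the two breaking bonds it gives a 10th-percentile C7-C1 length of 2.06 Å and a 90th-percentile C3-O9 length of 2.46 Å.

What does the card say for this reaction, and what does the optimised saddle point have? For the migrating carbon, the class card's estimate of 2.16 Å for C3-C1 at the transition state, made without this reaction, came out 0.09 Å too long, and the class card's estimate of 2.23 Å for C7-C1 at the transition state, made without this reaction, came out 0.17 Å too long. For the migrating oxygen, the class card's estimate of 2.38 Å for C7-O9 at the transition state, made without this reaction, came out 0.08 Å too short, and the class card's estimate of 2.17 Å for C3-O9 at the transition state, made without this reaction, came out 0.07 Å too short. The located saddle point itself has 2.07 Å for C3-C1 and 2.46 Å for C7-O9 and 2.06 Å for C7-C1 and 2.24 Å for C3-O9 at the transition state.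

Lengths of bonds between different elements are awkward to set side by side. How far has each bond changed? Here the bond orders are of Wiberg's kind, in the IAO basis, at B3LYP-D3(BJ)/def2-SVP. On the forming side, at the transition state, C3-C1 is further along than C7-O9. At C7, at the transition state, C7-O9 is less advanced than C7-C1. At C3, at the transition state, C3-O9 is further along than C3-C1. As to where the saddle point lies on the path, the transition state is central.

Now the energies, and the convention comes with them: barriers are counted from the minimum at the reactant end of the path; unless something else is named they are given in electronic energy, in the gas phase, at ωB97M-V/def2-TZVP//B3LYP-D3(BJ)/def2-SVP.

How high is the climb for an exchange of this kind? The anchor is a median barrier of the class of 86.7 kcal/mol in electronic energy above the minimum at the reactant end of the path. Toward the upper end of the spread stands a 90th-percentile barrier of the class of 93.4 kcal/mol.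

What does that yield for the present case, before its own saddle point is consulted? In the test, the class card's estimate of 86.7 kcal/mol for the barrier in electronic energy above the minimum at the reactant end of the path at ωB97M-V/def2-TZVP//B3LYP-D3(BJ)/def2-SVP in the gas phase, made without this reaction, came out 4.1 kcal/mol too high. How good is such a reading over the whole count? The check returns a mean absolute error of 4.1 kcal/mol for the card's own estimate of the barrier in electronic energy (the median of the other members), each member left out in turn.

What, finally, does the path of this reaction have for itself? Between its ends the calculation finds a reaction energy of -4.1 kcal/mol in electronic energy between the minima at the two ends of the path at ωB97M-V/def2-TZVP//B3LYP-D3(BJ)/def2-SVP in the gas phase. The climb to the four-atom ring comes out as a barrier of 82.6 kcal/mol in electronic energy above the minimum at the reactant end of the path at ωB97M-V/def2-TZVP//B3LYP-D3(BJ)/def2-SVP in the gas phase.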